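`COC(=O)[C:3](/[CH:7]=[CH:1]/c1c(F)c(F)c(F)c(F)c1F)=[N+:4]=[N-:8]`

C1 carries a pentafluorophenyl ring and one hydrogen, and a double bond joins it to C7. C7 is bonded in turn to C3, which bears the methyl ester group and the diazo unit, with N4 on C3 and N8 at the open end. The step as drawn is `COC(=O)[C:3](/[CH:7]=[CH:1]/c1c(F)c(F)c(F)c(F)c1F)=[N+:4]=[N-:8]>>COC(=O)[C:3]1=[CH:7][C@@H:1](c2c(F)c(F)c(F)c(F)c2F)[N:8]=[N:4]1`. The step drawn here, read from left to right, is a 1,5-electrocyclisation of a vinyldiazo compound to a 3H-pyrazole.

Comparing the two sides, one bond forms, C1-N8. The drawn product holds a five-membered ring. C1-C7 and C3-N4 each drop to a single bond and C7-C3 rises to a double bond in the same step. N4-N8 is drawn double on both sides, and its fate is a question for the calculation. What has to be known now? How long is the new bond at the saddle point, how far has it come, and what are its neighbours doing there?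

The optimised structure has C1-N8 at 2.15 Å at the transition state, set against C1-N8 at 1.49 Å at the product end of the path. A distance alone gives no measure of bonding, and a defined measure is needed. The bond orders are of Wiberg's kind, in the IAO basis and the charges are IAO charges, at B3LYP-D3(BJ)/def2-SVP. The calculation finds C1-N8 with a bond order of 0.43 at the transition state. C1-N8 has made 41% of its change in bond order. And the bonds along the chain? The saddle point shows C7-C3 with a bond order of 1.48, C1-C7 with a bond order of 1.31 and N4-N8 with a bond order of 2.14.

Does either end of the new bond take up charge on the way? C1 shows a charge of -0.18 e on C1 at the reactant end of the path and a charge of -0.18 e on C1 at the transition state. N8 shows a charge of -0.05 e on N8 at the reactant end of the path and a charge of -0.07 e on N8 at the transition state.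

Where between the two ends does this structure lie? This is a central transition state, and along the path the bonds change in one stage.

How high is the climb to this point? Energies are given in free energy (harmonic, 1 atm) at ωB97M-V/def2-TZVP//B3LYP-D3(BJ)/def2-SVP in the gas phase, unless something else is named, and a barrier is counted from the minimum at the reactant end of the path. For the vinyldiazo compound the calculation gives a barrier of 28.0 kcal/mol in free energy (harmonic, 1 atm) above the minimum at the reactant end of the path at ωB97M-V/def2-TZVP//B3LYP-D3(BJ)/def2-SVP in the gas phase. Does a surrounding medium move that barrier? Going from the gas phase to the SMD (solvation model based on density) continuum model of acetonitrile at B3LYP-D3(BJ)/def2-SVP, in electronic energy, lowers the barrier, counted from the minimum at the reactant end of the path, by 1.3 kcal/mol. And where does the step end? The path closes with a reaction energy of 0.5 kcal/mol in free energy (harmonic, 1 atm) between the minima at the two ends of the path at ωB97M-V/def2-TZVP//B3LYP-D3(BJ)/def2-SVP in the gas phase.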